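`CN1[CH2:5][CH:2]=[CH:4][CH2:1]1>>Cn1[cH:5][cH:2][cH:4][cH:1]1.[H][H]`

`CN1[CH2:5][CH:2]=[C:4](c2ccco2)[CH2:1]1>>Cn1[cH:5][cH:2][c:4](-c2ccco2)[cH:1]1.[H][H]`

The two reactions drawn here belong to one class: read from left to right, each is a loss of dihydrogen from a five-membered ring (a 1,4-elimination across the ring).

What stays the same in the hydrogen member and the 2-furyl member is the ring and the set of bonds that change in it. Each reactant is a five-membered ring of one nitrogen and four carbons, with a methyl group on the nitrogen. The nitrogen is bonded to C5 and C1, two methylene carbons, and these are joined through C2 and C4, which share the ring's double bond. In both members, the H5-C5 and C1-H1 bonds break and the H5-H1 bond forms. As drawn, C5-C2 and C4-C1 each rise to a double bond, and C2-C4 drops to a single bond. The one change between the members is the group on C4: a hydrogen in the hydrogen member, a 2-furyl group in the 2-furyl member. This group is a five-membered ring of four carbons and one oxygen, joined to C4 through the carbon next to its oxygen. C4 is directly bonded to C1, the carbon that loses H1. The products are dihydrogen and a pyrrole with a methyl group on its nitrogen; in the 2-furyl member, the pyrrole carries the 2-furyl group on C4.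

At 1.0 kcal/mol or less a gap counts as too close to call; the numbers compared are electronic energies in the gas phase; a barrier means, for both members, the height above the reactant at its lowest located minimum; the geometries come from B3LYP-D3(BJ)/def2-SVP for both levels.

At B3LYP-D3(BJ)/def2-SVP the calculation gives 45.2 kcal/mol for the hydrogen member and 46.6 kcal/mol for the 2-furyl member; the gap is 1.4 kcal/mol, and the lower barrier is the hydrogen member's.

The hydrogen member comes to a barrier of 46.1 kcal/mol at B3LYP-D3(BJ)/def2-TZVP, the 2-furyl member to one of 47.6 kcal/mol, a gap of 1.5 kcal/mol with the hydrogen member as the lower.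

The change from B3LYP-D3(BJ)/def2-SVP to B3LYP-D3(BJ)/def2-TZVP moves the hydrogen member's barrier by +0.9 kcal/mol and the 2-furyl member's by +1.0 kcal/mol; the gap between the two, counted as the 2-furyl member's barrier less the hydrogen member's, changes from +1.4 kcal/mol to +1.5 kcal/mol, by 0.1 kcal/mol.

With 247 pairs of 215 reactions of this class counted, barriers move by 0.9 kcal/mol in the median, gaps by 0.1 kcal/mol, each taken without its sign; in eight of ten pairs the gap moves by 0.2 kcal/mol at most; of the 74 pairs whose gap is called at B3LYP-D3(BJ)/def2-SVP, the order at B3LYP-D3(BJ)/def2-TZVP is the same in 70, the reverse in none and too close to call in 4; the class's count takes in this pair too.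

Where a further pair of the class comes in, carry the gap over from B3LYP-D3(BJ)/def2-SVP to B3LYP-D3(BJ)/def2-TZVP unchanged and allow 0.2 kcal/mol, which covers eight cases of ten; a barrier by itself moves by 0.9 kcal/mol in the median, at least twice as far as a gap (0.1 kcal/mol); these numbers are on the change of level alone, not on how true either level is.

With 0.1 kcal/mol, the move of this pair's gap lies within the allowance of 0.2 kcal/mol; the order of the two holds, with the hydrogen member the lower at B3LYP-D3(BJ)/def2-SVP as at B3LYP-D3(BJ)/def2-TZVP.

How often such an estimate holds was counted on some computed cases of the class; for further cases it may hold less often.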